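In `[CH2:1]=[S+:5][O-:2].C[C:3]#[C:6]c1ccc(C#N)cc1>>C[C:3]1=[C:6](c2ccc(C#N)cc2)[O:2][S:5][CH2:1]1` the bonds to be made are C1-C3 and O2-C6, and the bonds that change order are C1-S5, C3-C6 and S5-O2, the last only in its computed order. As drawn, from left to right, this step is a 1,3-dipolar cycloaddition of a sulfine (a thiocarbonyl oxide) to an alkyne. The sulfine `[CH2:1]=[S+:5][O-:2]` is a chain of three atoms. Its methylene carbon C1 carries two hydrogens and is doubly bonded to S5, and S5 is singly bonded to O2. As drawn, S5 bears a formal positive charge and O2 a formal negative charge, and the ends of the chain are C1 and O2. The alkyne `C[C:3]#[C:6]c1ccc(C#N)cc1` has its triple bond between C3 and C6. C3 bears a methyl group. C6 bears a benzene ring, and the cyano group stands on that ring at the para position relative to C6. The labels pair the ends of the chain with the alkyne carbons: the methylene carbon C1 meets the methyl-bearing C3, and O2 meets the aryl-bearing C6. C1-C3 forms as a new carbon-carbon bond, and O2-C6 forms as a new carbon-oxygen bond. C1-S5 drops to a single bond, and C3-C6 drops to a double bond. S5-O2 is drawn as a single bond on both sides of the arrow, and no bond is drawn as broken. At the saddle point the reacting atoms form a ring of five atoms. The product `CC1=C(c2ccc(C#N)cc2)OSC1` is a neutral five-membered ring that holds sulfur and oxygen side by side, and its one carbon-carbon double bond joins the carbon with the methyl group to the carbon with the cyanophenyl group and the ring oxygen. Barriers from the complex of the two partners, in electronic energy, in the gas phase, on geometries optimised at B3LYP-D3(BJ)/def2-SVP. At B3LYP-D3(BJ)/def2-SVP this step's barrier is 19.7 kcal/mol, at B3LYP-D3(BJ)/def2-TZVP 22.6 kcal/mol: a move by +2.9 kcal/mol. Over 42 steps of the class, computed alike, that change has a median of +4.8 kcal/mol; its middle eight tenths run from +3.8 kcal/mol to +5.6 kcal/mol: this step lies under the lower end of that span. What to allow for on a next step of this class computed alike: 1.0 kcal/mol around the barrier at B3LYP-D3(BJ)/def2-SVP with the class's median added, as in eight of ten or more of these steps. This step's own sum, 24.5 kcal/mol, misses its barrier at B3LYP-D3(BJ)/def2-TZVP by 1.9 kcal/mol: more than the allowance; without the median added the miss is 2.9 kcal/mol; this step is one of the 42 steps counted.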